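Bonds to make and break in `CO[B:2](OC)[CH2:8]/[CH:6]=[CH:1]/C.FC[CH:4]=[O:3]>>CO[B:2](OC)[O:3][C@@H:4](CF)[C@H:1](C)[CH:6]=[CH2:8]`: C1-C4 and B2-O3 form, C8-B2 breaks. That's all the forming and breaking; the other three bonds on my list only change order.

Left partner first. B2 carries two methoxy groups and the methylene carbon C8. C8 is joined to C6, C6 is double-bonded to C1, and C1 carries a methyl group, with the double bond drawn trans. Right partner: a small aldehyde. C4 is the carbonyl carbon, double-bonded to O3, and it bears one hydrogen and a fluoromethyl group. Nothing is charged as drawn.

Now follow the atoms across the arrow. O3 ends up on B2, so boron still has three bonds, all three to oxygen now, where it had two to oxygen and one to carbon. C4 ends up joined to C1. Keep this straight: the new carbon-carbon bond is at C1, the methyl-bearing end of the chain, while C8, the carbon that held boron, ends up as the terminal methylene of a vinyl group. C1-C6 drops to a single bond, C6-C8 rises to a double bond, and O3-C4 drops to a single bond. In the product C1 has hydrogen, methyl, the vinyl group and C4 on it; C4 has hydrogen, fluoromethyl, O3 and C1. Both are stereocentres, each drawn with a fixed configuration. The fluorine and both methoxy groups stay attached as drawn throughout.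

All these changes belong to one step. Trace the loop through the atoms involved: B2, O3, C4, C1, C6, C8, and back to B2. At the saddle point those reacting atoms form a ring of six atoms, a boat.

No structure was relaxed in a solvent: each number there rests on single points at the gas-phase geometries and is set against the gas phase; energies are electronic, at B3LYP-D3(BJ)/def2-SVP, the barrier counted from the complex of the two partners; 0.5 kcal/mol or less counts as about the same. For this step the calculation finds a barrier of 14.7 kcal/mol in the gas phase. In the conductor-like model acetonitrile lowers the barrier by 0.8 kcal/mol and toluene lowers it by 0.4 kcal/mol: the second counts as about the same as in the gas phase. In SMD acetonitrile lowers the barrier by 0.8 kcal/mol and toluene lowers it by 0.3 kcal/mol: the second counts as about the same as in the gas phase. For each solvent the two continuum models, the conductor-like one and SMD, give barriers within 0.5 kcal/mol of each other. The charges are IAO charges. The labelled atoms are B2, O3, C1, C4, C6 and C8 as drawn: at them C1-C4 and B2-O3 form, C8-B2 breaks, C1-C6 and O3-C4 drop to single bonds, and C6-C8 rises to a double bond. The labelled atoms bear 0.23 e less charge, whatever its sign, at the transition state than at the reactant end of the path. Of every 100 steps computed alike whose labelled atoms bear over 0.10 e less charge, signs aside, at the transition state, acetonitrile in the conductor-like model lowers the barrier in 31, leaves it about the same in 35 and raises it in 34: this step is one of the 31 with the lower barrier; in SMD acetonitrile lowers this step's barrier.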